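`[CH:7]#[N+:9][CH2-:2].CC[C:6]#[CH:1]>>CC[C:6]1=[CH:1][CH:7]=[N:9][CH2:2]1`

`[CH:7]#[N+:9][CH2-:2].COC[C:6]#[CH:1]>>COC[C:6]1=[CH:1][CH:7]=[N:9][CH2:2]1`

The two reactions shown share their class: either one, taken from left to right as drawn, is a 1,3-dipolar cycloaddition of a nitrile ylide to an alkyne.

The same ylide stands on the left-hand side of both reactions: C7, a carbon with one hydrogen, is triple-bonded to N9, and N9 carries the methylene end, C2. Its partner in each case is a terminal alkyne, with C6 triple-bonded to C1 and a hydrogen on C1. The right-hand side of each reaction is one molecule, a five-membered ring with one nitrogen in it and with the formal charges of the ylide gone. Two new bonds close that ring: C7-C1 forms and C2-C6 forms. No bond is lost outright: C1-C6 drops to a double bond, and the carbon-nitrogen triple bond of the ylide becomes a double bond. The one group that changes sits on C6: an ethyl group in the ethyl member, a methoxymethyl group in the methoxymethyl member. C6 is itself an atom whose bonds change. The group stands directly on it on both sides, first on an alkyne carbon and then on a ring carbon.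

The reaction energies compared are electronic ones, from the single level B3LYP-D3(BJ)/def2-SVP; two reaction energies within 1.0 kcal/mol of each other are too close to call; otherwise the more negative one is named as the lower; reactants and products keep their gas-phase structures, and the solvent model is applied to these in a single-point calculation; both reaction energies are defined alike: the difference between the separate, relaxed molecules of the two sides, with the left-hand side subtracted.

The ethyl member's reaction energy in the gas phase amounts to -92.3 kcal/mol, the methoxymethyl member's to -94.3 kcal/mol; the difference comes to 2.0 kcal/mol, and the lower value belongs to the methoxymethyl member.

For the reaction energy in a conductor-like polarizable continuum model of toluene the calculation returns -91.7 kcal/mol for the ethyl member and -93.6 kcal/mol for the methoxymethyl member: a difference of 1.9 kcal/mol, and the methoxymethyl member lies lower.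

Subtracting the ethyl member's reaction energy from the methoxymethyl member's gives the energy of a formal exchange: the methoxymethyl member's reaction forwards, the ethyl member's backwards.

As the medium changes, the ethyl member's reaction energy shifts by +0.6 kcal/mol, the methoxymethyl member's by +0.7 kcal/mol; that takes the difference from -2.0 kcal/mol to -1.9 kcal/mol: a change of 0.1 kcal/mol.

The count for this class covers 330 pairs built from 305 reactions: this change of medium shifts a reaction energy by 0.6 kcal/mol and the difference within a pair by 0.2 kcal/mol, median sizes; in eight pairs out of ten the difference changes by at most 0.3 kcal/mol; a lower member is named in the gas phase in 193 pairs; in the conductor-like model of toluene that member stays lower in 183, gives way in none, and the call is too close in 10; the pairs counted for the class include this pair.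

On a further pair from this class, take the difference in the conductor-like model of toluene to be its value in the gas phase: within 0.3 kcal/mol of that value eight times out of ten; in 183 of the 193 ranked pairs the lower member stays the same; single reaction energies are shifted at least twice as much, 0.6 kcal/mol against 0.2 kcal/mol in the median; the counts compare one setting with the other and give no verdict on the continuum model.

This pair's own difference changes by 0.1 kcal/mol between the two settings, within the rule's 0.3 kcal/mol; and the methoxymethyl member keeps the lower reaction energy from the gas phase to the conductor-like model of toluene.

How often such an estimate holds was counted on some computed cases of the class; for further cases it may hold less often.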